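What could the forecaster see, and what stayed out of its view? It saw the structures of the two molecules, the bonds that change, the level and the medium, and it saw no number of the calculation. The reaction as drawn is `[CH:1]#[N+:7][CH2-:2].C/[CH:9]=[CH:3]\[N+](=O)[O-]>>C[C@@H:9]1[CH2:2][N:7]=[CH:1][C@@H:3]1[N+](=O)[O-]`. The step drawn here, read from left to right, is a 1,3-dipolar cycloaddition of a nitrile ylide to an alkene. Partner A is `[CH:1]#[N+:7][CH2-:2]`, which bears C1, C2 and N7, and partner B is `C/[CH:9]=[CH:3]\[N+](=O)[O-]`, which bears C3 and C9.

In the drawing, C1 and C2 are the ends of a three-atom chain with N7 in the middle. C2 is a methylene end with a formal negative charge, and C1 is a carbon triply bonded to a positively charged N7. C3 and C9 share a double bond; C3 bears the nitro group and C9 the methyl group. Two bonds form, C1-C3 and C2-C9. The drawn product holds a five-membered ring.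

From these structures the forecaster reasoned toward a barrier and a shape. The forecaster pictured partner A as an electron-rich dipole with its highest occupied orbital concentrated on C2, a placement that is probably mistaken, since in this nitrile ylide that orbital spreads over both ends and is usually taken to be larger on C1. The forecaster judged partner B to be a strong electron acceptor with C9 as its electrophilic site. From those premises it reasoned that C2 should match up with C9. The forecaster argued that such a nucleophile meeting such an electrophile should give a low barrier. It expected a short forming C2-C9 distance and a long C1-C3 distance with those two carbons barely engaged. The forecaster concluded that the transition state should sit early, because both distances would still be far from their ring values.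

What has to be settled now is how high the step climbs, and any energy needs its terms fixed. In this text, energies are given in electronic energy at ωB97M-V/def2-TZVP//B3LYP-D3(BJ)/def2-SVP in the gas phase and a barrier is counted from the separated molecules, unless something else is named. How much does the whole step release? Between its two ends stands a -76.5 kcal/mol reaction energy in electronic energy between the separate, relaxed molecules of the two sides at ωB97M-V/def2-TZVP//B3LYP-D3(BJ)/def2-SVP in the gas phase. And the climb to the transition state? The step has a barrier that comes to 3.5 kcal/mol in electronic energy above the separated molecules at ωB97M-V/def2-TZVP//B3LYP-D3(BJ)/def2-SVP in the gas phase. The blind forecast of 6.0 kcal/mol for the barrier in electronic energy above the separated molecules at ωB97M-V/def2-TZVP//B3LYP-D3(BJ)/def2-SVP in the gas phase came out 2.5 kcal/mol too high.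

Is there a resting point on the way? Along the path the bonds change in one stage.

Next, the frontier orbitals. The calculation places the HOMO of partner A at -5.8 eV at B3LYP-D3(BJ)/def2-SVP and the LUMO of partner B at -2.5 eV at B3LYP-D3(BJ)/def2-SVP. The other pair consists of the HOMO of partner B at -8.0 eV at B3LYP-D3(BJ)/def2-SVP and the LUMO of partner A at -0.5 eV at B3LYP-D3(BJ)/def2-SVP. Which pair lies nearer in energy? The gap from the HOMO of partner A to the LUMO of partner B at B3LYP-D3(BJ)/def2-SVP, 3.3 eV, is smaller than the gap from the HOMO of partner B to the LUMO of partner A at B3LYP-D3(BJ)/def2-SVP, 7.5 eV.

What does it cost to bring each partner into its shape at the transition state? The electronic distortion energy of partner A at B3LYP-D3(BJ)/def2-SVP in the gas phase, 11.0 kcal/mol, is larger than that of partner B, 4.9 kcal/mol. Set against that cost is an electronic interaction energy of -15.2 kcal/mol between the two distorted partners at the transition state at B3LYP-D3(BJ)/def2-SVP in the gas phase.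

Now the geometry of the two contacts, one bond at a time. The optimised structure has C1-C3 at 2.44 Å at the transition state. The forecast of 2.90 Å for C1-C3 came out 0.46 Å too long. And C2-C9? The same structure has C2-C9 at 2.39 Å. The forecast of 2.20 Å for C2-C9 came out 0.19 Å too short. For scale, the path ends with C1-C3 at 1.52 Å at the product end of the path and C2-C9 at 1.55 Å.

A second measure comes in here: by bond order is meant the Wiberg bond order in the IAO basis, by charge the IAO charge, at B3LYP-D3(BJ)/def2-SVP. How far have the bonds come on that measure? The forming pair shows C1-C3 with a bond order of 0.20 at the transition state and C2-C9 with a bond order of 0.27. Among the bonds already drawn, the calculation has C3-C9 with a bond order of 1.58 and N7-C2 with a bond order of 1.43. The structure carries a synchronicity of 0.84 at the transition state. Measured against the whole path, C1-C3 stands at 19% of its change in bond order at the transition state, and C2-C9 stands at 26% of its change in bond order. The two forming bonds have made 23% of their change in bond order on average. Where on the path, then, does the transition state stand? The blind forecast that the transition state would be early holds: this is an early transition state.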